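`CS[C@H]1[C@H](C)[C@@:7]2(C)[N:4]=[CH:5][C@@H:3]1[N:8]=[N:9]2`

Two bonds have to break, C7-N9 and N8-C3, and you can read them off the reaction as drawn: `CS[C@H]1[C@H](C)[C@@:7]2(C)[N:4]=[CH:5][C@@H:3]1[N:8]=[N:9]2>>CS[C@H]1[C@H](C)[C:7](C)=[N:4][CH:5]=[CH:3]1.[N:8]#[N:9]`. As drawn, from left to right, this step is a retro-Diels-Alder loss of dinitrogen from the bicyclic adduct of an azine and an alkene. What does the reactant look like? You have a bicycle with two bridgehead carbons, C7 and C3, joined by three bridges of two atoms each, and each of its rings has six members. One bridge is the pair N8 and N9, with a double bond between them: N9 is bonded to C7 and N8 to C3. The second is the pair N4 and C5, also double-bonded, with N4 on C7 and C5 on C3. The third is a pair of saturated carbons: the one on C7 carries a methyl group, the one on C3 a methylthio group. What else is on the reacting atoms? C7 bears a methyl group and C3 a hydrogen. What comes out? One product is dinitrogen, in which N9-N8 rises to a triple bond. The other is a single six-membered ring, in which C5-N4 drops to a single bond, while C7-N4 and C3-C5 each rise to a double bond. Each of C7 and C3 now has three neighbours. The geometries come from B3LYP-D3(BJ)/def2-SVP; the barriers, electronic energies in the gas phase, count from the reactant at its lowest located minimum. -0.7 kcal/mol: by so much this step's barrier moves from B3LYP/def2-SVP, 6.6 kcal/mol, to B3LYP-D3(BJ)/def2-SVP, 5.9 kcal/mol. Among the 376 steps of its class computed alike the median move is +0.3 kcal/mol; between +0.1 kcal/mol and +0.6 kcal/mol lie eight of ten: this step lies under the lower end of that span. In the median the class hardly moves, by +0.3 kcal/mol: what matters is the allowance; the barrier at B3LYP-D3(BJ)/def2-SVP of a next step computed alike is estimated by its barrier at B3LYP/def2-SVP with the class's median added, give or take 0.3 kcal/mol: of the steps counted, eight of ten or more bear that out. With nothing added this step's barriers at B3LYP/def2-SVP and at B3LYP-D3(BJ)/def2-SVP lie 0.7 kcal/mol apart; the sum with the median, 6.9 kcal/mol, is 1.0 kcal/mol off, outside the allowance; on this step the median added makes the miss larger, not smaller. This step is itself among the 376 steps counted.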